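`C[C@H:1]1[CH:8]=[C:7](C2CCC2)[CH2:5][C:2]1=[O:3]`

A: Start with the ring as drawn. It has five atoms. The carbonyl carbon C2 has C1 on one side, which carries a methyl group, and C5 on the other, a plain methylene. C7 carries a cyclobutyl group and is doubly bonded to C8. The step as drawn is `C[C@H:1]1[CH:8]=[C:7](C2CCC2)[CH2:5][C:2]1=[O:3]>>C/[CH:1]=[CH:8]/[C:7](C1CCC1)=[CH2:5].[C-:2]#[O+:3]`.

B: What kind of step is it?

A: The step drawn here, read from left to right, is a cheletropic loss of carbon monoxide from a cyclic ketone to a diene.

B: Which bonds go?

A: C1-C2 and C5-C2 break. C1-C8 rises to a double bond, C7-C5 rises to a double bond, and C8-C7 drops to a single bond. C2 and O3 leave as carbon monoxide.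

B: What would one expect for the barrier from the structures alone?

A: The forecaster reasoned that neither alkyl group would conjugate, so the barrier should stay close to that of the unsubstituted parent. The forecaster judged that a five-membered ring would have little to give back.

B: And for the energy balance?

A: The forecaster reasoned that two carbon-carbon single bonds would be traded for one extra pi bond, the conjugation of the new diene and the triple bond of carbon monoxide. It expected the balance in electronic energy to be uphill, with the alkyl groups and the trans diene trimming it a little.

B: Now the calculation. On what terms?

A: Barriers are counted from the reactant at its lowest located minimum; unless something else is named they are given in electronic energy, in the gas phase, at ωB97M-V/def2-TZVP//B3LYP-D3(BJ)/def2-SVP.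

B: So how high is the saddle point?

A: The calculation gives a 55.5 kcal/mol barrier in electronic energy above the reactant at its lowest located minimum at ωB97M-V/def2-TZVP//B3LYP-D3(BJ)/def2-SVP in the gas phase. The blind forecast of 47.0 kcal/mol for the barrier in electronic energy above the reactant at its lowest located minimum at ωB97M-V/def2-TZVP//B3LYP-D3(BJ)/def2-SVP in the gas phase lies 8.5 kcal/mol under the calculated value.

B: The minimum at the reactant end of the path is a starting point of its own.

A: Taken that way, the step has a 55.1 kcal/mol barrier in electronic energy above the minimum at the reactant end of the path at ωB97M-V/def2-TZVP//B3LYP-D3(BJ)/def2-SVP in the gas phase.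

B: What do other levels make of the same geometries?

A: With the saddle point and the minima on both sides kept as optimised at B3LYP-D3(BJ)/def2-SVP, the barrier in electronic energy above the reactant at its lowest located minimum in the gas phase comes to 52.5 kcal/mol at B3LYP-D3(BJ)/def2-SVP, 51.4 kcal/mol at B3LYP/6-31G(d), 54.4 kcal/mol at M06-2X/6-31G(d), 57.3 kcal/mol at ωB97X-D/def2-TZVP and 55.5 kcal/mol at ωB97M-V/def2-TZVP.

B: And each one measured against the level of the geometry?

A: Set against B3LYP-D3(BJ)/def2-SVP, B3LYP/6-31G(d)//B3LYP-D3(BJ)/def2-SVP lowers the barrier, counted from the reactant at its lowest located minimum, by 1.1 kcal/mol, both in electronic energy in the gas phase. Next, set against B3LYP-D3(BJ)/def2-SVP, M06-2X/6-31G(d)//B3LYP-D3(BJ)/def2-SVP raises the barrier, counted from the reactant at its lowest located minimum, by 1.9 kcal/mol, both in electronic energy in the gas phase. Then, set against B3LYP-D3(BJ)/def2-SVP, ωB97X-D/def2-TZVP//B3LYP-D3(BJ)/def2-SVP raises the barrier, counted from the reactant at its lowest located minimum, by 4.9 kcal/mol, both in electronic energy in the gas phase.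

B: And a continuum around the molecule?

A: There are three shifts to give. Going from the gas phase to a conductor-like polarizable continuum model of acetonitrile at B3LYP-D3(BJ)/def2-SVP, in electronic energy, raises the barrier, counted from the reactant at its lowest located minimum, by 1.9 kcal/mol. Next, going from the gas phase to the SMD (solvation model based on density) continuum model of acetonitrile at B3LYP-D3(BJ)/def2-SVP, in electronic energy, raises the barrier, counted from the reactant at its lowest located minimum, by 3.2 kcal/mol. Finally, going from the gas phase to the SMD (solvation model based on density) continuum model of toluene at B3LYP-D3(BJ)/def2-SVP, in electronic energy, raises the barrier, counted from the reactant at its lowest located minimum, by 2.5 kcal/mol.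

B: Where does the step land?

A: It closes with a reaction energy of 24.0 kcal/mol in electronic energy between the minima at the two ends of the path at ωB97M-V/def2-TZVP//B3LYP-D3(BJ)/def2-SVP in the gas phase.

B: And once the diene and carbon monoxide have parted?

A: There the calculation has a reaction energy of 24.2 kcal/mol in electronic energy between the separate, relaxed molecules of the two sides at ωB97M-V/def2-TZVP//B3LYP-D3(BJ)/def2-SVP in the gas phase. The blind forecast of 14.0 kcal/mol for the reaction energy in electronic energy between the separate, relaxed molecules of the two sides at ωB97M-V/def2-TZVP//B3LYP-D3(BJ)/def2-SVP in the gas phase lies 10.2 kcal/mol under the calculated value.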